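What could the forecaster see, and what was hidden? It saw the reactant `CC(=O)O/[CH:5]=[CH:9]/[O:4][CH2:6][CH:3]=[CH2:7]`, the product `CC(=O)O[C@@H:5]([CH2:7][CH:3]=[CH2:6])[CH:9]=[O:4]`, and the list of bonds that change. It saw no energy, no length, no bond order.

The drawn structures already say what has to happen. O4-C6 breaks and C5-C7 forms. C9-O4 rises to a double bond, and so does C6-C3. C5-C9 drops to a single bond, as does C3-C7. The six reacting atoms close a ring at the saddle point, and its shape is a chair. The acetoxy group stands on C5; the allyl part carries hydrogen only.

From this the forecaster reasoned that a single pericyclic event would do the whole job. It thought that the ester group on C5 would give a little electron density through its oxygen, and that its carbonyl would pull some of it back. The barrier was therefore expected to be that of a plain aliphatic rearrangement of this kind, trimmed slightly by the ester group. The forecaster argued that the gas phase would offer no stabilisation to a polarised transition state. On geometry, the forecaster expected the carbon-oxygen bond to be already stretched while the new carbon-carbon bond would still be long. It concluded that the transition state would be central.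

What has to be known before anything else? That the saddle point is a proper one, and what moves in it. The optimised structure has a single imaginary frequency of 411i cm-1. Within that motion, of the stretching of the two forming and breaking bonds in the imaginary mode, O4-C6 makes up 59%.

How long is the bond that is being made? The chair carries C5-C7 measuring 2.36 Å at the transition state, against C5-C7 measuring 1.54 Å at the product end of the path. On this distance, the blind forecast of 2.25 Å for C5-C7 at the transition state came out 0.11 Å too short, which counts as a hit.

And the bond that is being given up? The calculation finds O4-C6 measuring 1.94 Å, set beside O4-C6 measuring 1.42 Å at the reactant end of the path. The blind forecast of 1.92 Å for O4-C6 at the transition state came out 0.02 Å too short, which counts as a hit.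

Lengths of two different kinds of bond are awkward to set side by side, and bond orders give a common scale. A word on definitions: charges are IAO charges and bond orders are Wiberg bond orders in the IAO basis, at B3LYP-D3(BJ)/def2-SVP. By that scale, C5-C7 has made 29% of its change in bond order at the transition state, and O4-C6 has made 55% of its change in bond order. For the pair, the two forming and breaking bonds have made 42% of their change in bond order on average. As to where the saddle point lies on the path, the blind forecast that the transition state would be central holds: the transition state is central.

How high is the climb? The convention comes before the number: energies are given in electronic energy at ωB97M-V/def2-TZVP//B3LYP-D3(BJ)/def2-SVP in the gas phase, unless something else is named, and a barrier is counted from the reactant at its lowest located minimum. The other side of the reaction is reached with a reaction energy in electronic energy between the separate, relaxed molecules of the two sides at ωB97M-V/def2-TZVP//B3LYP-D3(BJ)/def2-SVP in the gas phase that comes to -21.4 kcal/mol. The chair itself stands at a 29.2 kcal/mol barrier in electronic energy above the reactant at its lowest located minimum at ωB97M-V/def2-TZVP//B3LYP-D3(BJ)/def2-SVP in the gas phase. For this height, the blind forecast of 27.5 kcal/mol for the barrier in electronic energy above the reactant at its lowest located minimum at ωB97M-V/def2-TZVP//B3LYP-D3(BJ)/def2-SVP in the gas phase came out 1.7 kcal/mol too low, which counts as a hit.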